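`Fc1c(F)c(F)c([C:4](=[O:9])[N-:7][N+:6]#[C:8]c2ccccc2)c(F)c1F`

Which bonds have to be made and broken here, and between which atoms, C8 and O9 among them? Here is the reaction as drawn: `Fc1c(F)c(F)c([C:4](=[O:9])[N-:7][N+:6]#[C:8]c2ccccc2)c(F)c1F>>Fc1c(F)c(F)c(-[c:4]2[o:9][c:8](-c3ccccc3)[n:6][n:7]2)c(F)c1F`. The step drawn here, read from left to right, is a ring closure of an N-acyl nitrile imine to a 1,3,4-oxadiazole.

Start with the reactant, a single molecule with a chain of five reacting atoms. Read along it and you meet O9, C4, N7, N6 and C8. O9 is a carbonyl oxygen, doubly bonded to C4. C4 carries the pentafluorophenyl group, and its remaining bond goes to N7. N7 bears the formal negative charge and is singly bonded to N6, which bears the formal positive charge. N6 is triply bonded to C8, and C8 carries the phenyl group.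

What does the step ask of these atoms? O9 and C8 are the two ends of the chain, so the new bond has to join them. C8-O9 forms, and that is the one bond made. Nothing is broken outright: every atom of the chain stays attached to its neighbours. What about the other three bonds? Write the product with alternating bonds and you can read them. C4-O9 drops to a single bond. C8-N6 drops from a triple bond to a double bond. N7-C4 rises to a double bond. The product, `Fc1c(F)c(F)c(-[c:4]2[n:7][n:6][c:8](-c3ccccc3)[o:9]2)c(F)c1F`, holds a new five-membered ring in which O9 stands between C4 and C8 and the two nitrogens are neighbours; it bears no formal charges.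

Barriers from the reactant at its lowest located minimum, in electronic energy, in the gas phase, on geometries optimised at B3LYP-D3(BJ)/def2-SVP. At B3LYP-D3(BJ)/def2-SVP this step's barrier is 7.1 kcal/mol, at ωB97M-V/def2-TZVP 5.7 kcal/mol: a move by -1.4 kcal/mol. For that change the class's median is -1.4 kcal/mol over 44 steps computed alike; eight of ten lie between -2.2 kcal/mol and -1.3 kcal/mol; this step lies inside that span. Add the class's median to a barrier at B3LYP-D3(BJ)/def2-SVP: in eight of ten or more of these steps the sum lay within 0.8 kcal/mol of the barrier at ωB97M-V/def2-TZVP; on a next step of the class allow for as much. Tried on this step: 5.7 kcal/mol expected, 5.7 kcal/mol found at ωB97M-V/def2-TZVP: off by 0.0 kcal/mol, inside the allowance.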